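The drawn structures come first: `c1(C(Nc2nc(c3nc([nH]c3n2)-c2cscn2)S)=O)ccc(-[c:2]2[n:11][n:4][c:5]([n:9][n:3]2)C)cc1.CO[CH:7]=[CH2:10]>>c1c(ncs1)-c1nc2c([nH]1)nc(NC(c1ccc([C@@:2]34[N:3]=[N:9][C@@:5]([C@@H:7](OC)[CH2:10]3)([N:4]=[N:11]4)C)cc1)=O)nc2S`

On the left stand two molecules. The substrate has a six-membered ring of four nitrogens and two carbons. In that ring, C2 and C5 are linked by N3-N9 on one side and by N4-N11 on the other. C2 carries an aryl ring with an amide at its para position, and C5 carries a methyl group. In the methyl vinyl ether, C7 carries the methoxy group and C10 is the terminal methylene carbon.

On the right stands one molecule. C2-C10 and C5-C7 have formed, and C10-C7 has dropped to a single bond. N4-N11 and N3-N9 have risen to double bonds, while N11-C2, C2-N3, C5-N4 and C5-N9 have dropped to single bonds. C2 and C5 are now bridgeheads, joined by three bridges: two of nitrogen and one of C7 and C10.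

This is a cycloaddition of an alkene to a tetrazine, as far as the bicycle that still holds nitrogen.

What would someone make of this from the drawings? The forecaster had the structures, the changing bonds, the method and the questions, but no number. The forecaster reasoned that the tetrazine ring would act as the diene through C2 and C5, while the methyl vinyl ether would be the electron-rich partner. It reasoned that the methoxy group would push electron density onto C10, and that C10 would attack ahead of C7. The forecaster judged C2 the more electrophilic ring carbon, since the aryl ring should withdraw mildly and the methyl group on C5 should donate. The forecaster concluded that C2-C10 should be clearly the more advanced bond and that C5-C7 should be the longer of the pair at the saddle point.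

What of the height of the barrier? The forecaster thought the ring reactive because of its low-lying acceptor orbital, and it judged that the methyl and aryl groups would temper that reactivity. The forecaster pictured the ether lying against the extended ring surface of the substrate before reaction, with an attraction that would be partly lost at the saddle point. It reasoned that this loss would add to the barrier.

The neural network potential OrbMol v2 yielded geometries and energies. The potential was fitted to ωB97M-V/def2-TZVPD. Energies and geometries both carry a correction from a small network trained on similar steps at the potential's target DFT level.

Gas-phase electronic energy is meant, counted from the two partners' complex.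

How high is the climb, then? The calculation arrives at a 22.2 kcal/mol barrier. The blind forecast of 16.0 kcal/mol for the barrier lay 6.2 kcal/mol too low. The start is one located arrangement of the partners, in one conformer, which need not be the lowest.

What does the step as drawn yield in energy? It comes with a reaction energy of -10.2 kcal/mol, from one end of the path to the other.

GFN2-xTB provided charges and Wiberg bond orders.

How does the six-membered ring look at the transition state? Around C2 the computed structure has N11-C2 with a bond order of 1.17 at the saddle point and C2-N3 with a bond order of 1.19. Around C5 it has C5-N4 with a bond order of 1.24 and C5-N9 with a bond order of 1.24. The two links between nitrogens show N4-N11 with a bond order of 1.56 and N3-N9 with a bond order of 1.54.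

And the ether's part? Its carbon-carbon link appears as C10-C7 with a bond order of 1.43. The new links to the ring show C2-C10 with a bond order of 0.41 and C5-C7 with a bond order of 0.26.

Where does charge lie between the partners? The substrate has taken up electron density at the saddle point, and the methyl vinyl ether has given up electron density at the transition state.

How long are the new bonds? In their finished form they appear as C2-C10 at 1.55 Å in the path's last minimum and C5-C7 at 1.56 Å at the end of the path.

The bond to C2 comes next, with the calculation placing C2-C10 at 2.00 Å at the transition state. The forecast of 2.10 Å for C2-C10 proved 0.10 Å too long.

The bond to C5 remains, and the computed structure has C5-C7 measuring 2.20 Å at the transition state. The guess of 2.40 Å for C5-C7 proved 0.20 Å too long.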